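Student: Which bonds change in `C1CC[CH:7]=[N+:5]([O-:8])C1.C[N:1]=[CH2:3]>>C[N:1]1[O:8][N:5]2CCCC[C@@H:7]2[CH2:3]1`, and how far does the number for this step depend on how it is computed?

Tutor: The bonds to be made are C7-C3 and O8-N1, and what goes is one bond from each of two double bonds: C7-N5 and C3-N1 each drop to a single bond. The step drawn here, read from left to right, is a 1,3-dipolar cycloaddition of a nitrone to an imine. This way round is one of two ways in which these two partners could add; calculation alone does not settle which way such partners take in an experiment.

On the left stands the nitrone, a six-membered ring of four methylene carbons, C7 and N5. C7 carries one hydrogen and is doubly bonded to N5, which bears the positive formal charge; O8, attached to N5, bears the negative one. Beside it stands the imine, whose nitrogen N1 carries a methyl group and is doubly bonded to C3, a methylene end. On the right stands a single molecule with two rings. The new five-membered ring runs through N1, O8, N5, C7 and C3, and it shares C7-N5 with the six-membered ring of the nitrone. C7 has four single bonds, to N5, C3, a ring methylene and its hydrogen, and the product is drawn with a defined configuration at that carbon. O8 links the two nitrogens N5 and N1, and the product has no formal charges.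

Only the level of the energy changes: the geometries are those of B3LYP-D3(BJ)/def2-SVP; the comparison is of electronic energies in the gas phase; reaction energies are differences between the separate, relaxed molecules of the two sides. This step's reaction energy reads -0.2 kcal/mol at B3LYP-D3(BJ)/def2-SVP and 6.6 kcal/mol at B3LYP-D3(BJ)/def2-TZVP; the shift is +6.8 kcal/mol; the two levels give the reaction energy opposite signs. In this class, with 73 steps counted, the shift has a median of +7.7 kcal/mol, eight of ten from +6.9 kcal/mol to +9.6 kcal/mol; this step is not among those counted; it lies under that span. For a further step in this class, add 7.7 kcal/mol to the value at B3LYP-D3(BJ)/def2-SVP, and the result estimates its reaction energy at B3LYP-D3(BJ)/def2-TZVP, allowing 1.9 kcal/mol, that span's farthest reach from its median; it is the shift's spread that the margin measures: how near either level comes to the true value is another matter. On this step: -0.2 kcal/mol plus 7.7 kcal/mol gives 7.5 kcal/mol, against 6.6 kcal/mol at B3LYP-D3(BJ)/def2-TZVP; 0.9 kcal/mol apart, inside the margin; since the margin is the span's longer side, a step beyond the end nearer the median can still lie inside it. This step's reaction energy is better taken from ωB97M-V/def2-TZVP, which on the same geometries gives -3.0 kcal/mol. Whether the step is uphill or downhill therefore depends on the level.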